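The bond to be made and the bonds that change their drawn order are named by the atom labels of `CC[C-:6]([CH:8]=[CH2:2])[N+:9]#[C:3]C>>CC[C:6]1=[CH:8][CH2:2][C:3](C)=[N:9]1`. As drawn, from left to right, this step is a 1,5-electrocyclisation of a C-vinyl nitrile ylide. C3-C2 forms, the one new bond on the product side. The left side is an open-chain molecule: C6 carries a formal negative charge, N9 carries a formal positive charge, and N9 is joined by a triple bond to C3. C6 bears the ethyl group, C3 bears a methyl group, and C2 is the methylene end of the vinyl group, joined by a double bond to C8. On the right side stands a neutral five-membered ring of C6, C8, C2, C3 and N9, with nitrogen as its one heteroatom. No link between two atoms is gone from the drawing: C8-C2 drops to a single bond, and C6-C8 rises to a double bond. The triple bond at N9 is a double bond on the product side, and both formal charges are gone. A reaction energy here is the product side's energy less the reactant side's, taken between the reactant and the product, each at its lowest located minimum; in this class one molecule becomes another; everything here is at B3LYP-D3(BJ)/def2-SVP in the gas phase, the geometries and harmonic frequencies too; 298.15 K, every species an ideal gas at 1 atm. This step has an electronic reaction energy of -42.4 kcal/mol; in free energy it stands at -39.3 kcal/mol: a correction of +3.1 kcal/mol. Zero-point energy and thermal enthalpy give +0.9 kcal/mol of the correction, the entropy term +2.2 kcal/mol. Across all classes, over 14,077 computed steps in which one molecule becomes another (none larger than 26 non-hydrogen atoms), the middle one of the corrections is 0.0 kcal/mol; four in five stay between -1.7 kcal/mol and +2.8 kcal/mol; for a step whose class is not counted, that gives: the electronic reaction energy as it stands, margin 2.8 kcal/mol. For the 99 steps counted in this class alone the correction has a median of +3.4 kcal/mol and spans +2.6 kcal/mol to +4.0 kcal/mol in four cases of five; the step told here stands inside that range. The reaction energy in free energy of a further step of this class is estimated by its electronic reaction energy plus 3.4 kcal/mol, the margin being 0.8 kcal/mol, as far as that range reaches from the median; the margins told here describe the correction's spread, not the reaction energy's accuracy. On this step the coarser rule adds nothing: -42.4 kcal/mol against -39.3 kcal/mol computed, 3.1 kcal/mol apart, outside the coarser rule's margin of 2.8 kcal/mol. The class's rule on this step: -42.4 kcal/mol plus 3.4 kcal/mol gives -39.0 kcal/mol, 0.3 kcal/mol from the computed -39.3 kcal/mol, inside the class's margin of 0.8 kcal/mol; the nearer estimate is the class's. With the geometries unchanged, a better level, ωB97M-V/def2-TZVP, gives this step an electronic reaction energy of -51.8 kcal/mol.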